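The forecaster could see the two drawn structures, the list of bonds that change, and the method to be used; it saw no number of the calculation. The reactant is `[H]/N=[N:9]/[C:6](=C)/[C:7](N)=[N:5]/C` and the product is `[H]/N=[N:9]/[N:5](C)[C:7](N)=[C:6]=C`. Read side by side, the drawings show a diazenyl group bonded through N9 to C6 in the reactant and to N5 in the product. C6-N9 breaks and N9-N5 forms. C7-N5 drops to a single bond, and C7-C6 rises to a double bond. C6 carries a methylene group on both sides, so the product has two cumulated double bonds at C6. The four reacting atoms N9, C6, C7 and N5 make up a ring of four at the transition state.

The forecaster reasoned that a shift of a group over three atoms through a four-membered ring would be unfavourable in orbital terms, and that the small ring would add to the cost. It thought that the lone pair on N9 could ease matters, since the migrating nitrogen could make the new bond with an orbital other than the one used in the old bond. It reasoned that the lone pair on N5 would repel the one on N9 as the two nitrogens approach. The amino group on C7 was expected to give some help by supporting positive character at C7. The forecaster judged that the reactant would benefit from its extended conjugated array, and that the product would give this up. It expected the product to lie above the reactant, so it expected a late transition state. There C6-N9 should be considerably stretched and N9-N5 should be close to its final length.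

The RGD1 data set reports no path followed from this saddle point at a DFT level; it assigned the saddle point to this reaction with a trained classifier. The saddle point and the energies are the set's: electronic energies at B3LYP-D3/TZVP in the gas phase, each side as the set optimised it. Ours, at B3LYP-D3(BJ)/def2-SVP on the set's geometries, are the bond orders (Wiberg, IAO basis) and the IAO charges.

For the geometry of the four-membered ring the calculation gives lengths of 1.82 Å for N9-N5 and 2.05 Å for C6-N9 at the transition state. In bond orders it finds N9-N5 with a bond order of 0.57 and C6-N9 with a bond order of 0.48. On how far each has come: N9-N5 has made 45% of its change in bond order, and C6-N9 has made 58% of its change in bond order. For the pair: on average the two forming and breaking bonds stand at 52% of their change in bond order. The two flanking bonds appear as C7-C6 with a bond order of 1.20 and C7-N5 with a bond order of 1.44.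

Now the energies. The calculation gives a barrier of 73.7 kcal/mol above the reactant. Between the two sides it gives a reaction energy that comes to 30.4 kcal/mol. For the way back it gives a reverse barrier above the product that comes to 43.3 kcal/mol.

On the forming bond: the blind forecast of 1.90 Å for N9-N5 at the transition state is 0.08 Å longer than the calculated value and counts as a hit. On the breaking bond: the forecast of 2.05 Å for C6-N9 is exactly the calculated value and counts as a hit. On the position of the saddle point: the blind forecast that the transition state would be late does not hold: the transition state is central. On the height of the climb: the blind forecast of 46.0 kcal/mol for the barrier lies 27.7 kcal/mol under the calculated value.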